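Start with what sits on the reacting atoms in `CC[C:4]([CH:5]=[CH2:3])=[CH2:1].O=C[C:8](F)=[CH2:2]>>CC[C:4]1=[CH:5][CH2:3][C@@:8](F)(C=O)[CH2:2][CH2:1]1`. C4 carries an ethyl group and stands next to C1 and C5. C8 carries a fluorine and a formyl group, and C1, C2 and C3 are bare methylene ends.

The step drawn here, read from left to right, is a Diels-Alder reaction.

Two bonds form, C3-C8 and C1-C2, and the product `CC[C:4]1=[CH:5][CH2:3][C@@:8](F)(C=O)[CH2:2][CH2:1]1` is a ring of six carbons. C5-C4 rises to a double bond. C3-C5 drops to a single bond, C4-C1 drops to a single bond and C8-C2 drops to a single bond.

What would a chemist make of that from the drawing alone? One would expect the swap of two pi bonds for two sigma bonds to run strongly downhill. The forecaster reasoned that the ethyl group on C4 should make the diene a better electron donor. It argued that the formyl group should pull down the empty level of the alkene, and that this pairing should ease the barrier. The forecaster expected the new quaternary carbon at C8 to push the barrier up somewhat and to leave the reaction energy less favourable.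

Before any figure, the ground rules: what follows is electronic energy at ωB97M-V/def2-TZVP on geometries from B3LYP-D3(BJ)/def2-SVP in the gas phase, with each barrier counted from the separated molecules, wherever nothing else is named. The transition state computed for this step is the exo one; the endo one lies lower in energy. The climb to the saddle point is a barrier that comes to 17.2 kcal/mol above the separated molecules, in electronic energy at ωB97M-V/def2-TZVP//B3LYP-D3(BJ)/def2-SVP in the gas phase. The blind forecast of 18.0 kcal/mol for the barrier in electronic energy above the separated molecules at ωB97M-V/def2-TZVP//B3LYP-D3(BJ)/def2-SVP in the gas phase came out 0.8 kcal/mol too high, which counts as a hit.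

From where should a chemist count that climb? Two partners can start apart, or from the complex that they form. For the gap between those two zeros, counted from the complex of the two partners the barrier in electronic energy at B3LYP-D3(BJ)/def2-SVP in the gas phase is 3.4 kcal/mol higher than counted from the separated molecules. Keep basis-set superposition in mind: with a double-zeta basis, partners that sit close use each other's basis functions, so the complex and the saddle point both come out a few kcal/mol too low relative to the separated molecules. The complex is the minimum at the reactant end of the path, a starting point of its own. Counted from there, the step has a barrier that comes to 18.7 kcal/mol above the complex of the two partners, in electronic energy at ωB97M-V/def2-TZVP//B3LYP-D3(BJ)/def2-SVP in the gas phase.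

Now hold the geometries still and change the method. Side by side, the barrier in electronic energy above the separated molecules in the gas phase, always with the saddle point and the minima on both sides as optimised at B3LYP-D3(BJ)/def2-SVP, comes to 9.5 kcal/mol at B3LYP-D3(BJ)/def2-SVP, 8.6 kcal/mol at B3LYP-D3(BJ)/6-31G(d), 16.2 kcal/mol at M06-2X/def2-TZVP, 17.1 kcal/mol at ωB97X-D/def2-TZVP and 17.2 kcal/mol at ωB97M-V/def2-TZVP. Shift by shift, set against B3LYP-D3(BJ)/def2-SVP, B3LYP-D3(BJ)/6-31G(d)//B3LYP-D3(BJ)/def2-SVP moves the barrier, counted from the separated molecules, by 0.9 kcal/mol: the two values count as about the same; both barriers are in electronic energy in the gas phase. Next, set against B3LYP-D3(BJ)/def2-SVP, M06-2X/def2-TZVP//B3LYP-D3(BJ)/def2-SVP raises the barrier, counted from the separated molecules, by 6.7 kcal/mol; both barriers are in electronic energy in the gas phase. Then, set against B3LYP-D3(BJ)/def2-SVP, ωB97X-D/def2-TZVP//B3LYP-D3(BJ)/def2-SVP raises the barrier, counted from the separated molecules, by 7.6 kcal/mol; both barriers are in electronic energy in the gas phase.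

That leaves the surroundings. For the first solvent, going from the gas phase to a conductor-like polarizable continuum model of acetonitrile at B3LYP-D3(BJ)/def2-SVP, in electronic energy, lowers the barrier, counted from the separated molecules, by 1.1 kcal/mol. With its second model, going from the gas phase to the SMD (solvation model based on density) continuum model of acetonitrile at B3LYP-D3(BJ)/def2-SVP, in electronic energy, lowers the barrier, counted from the separated molecules, by 1.7 kcal/mol. Turning to the other solvent, going from the gas phase to a conductor-like polarizable continuum model of toluene at B3LYP-D3(BJ)/def2-SVP, in electronic energy, moves the barrier, counted from the separated molecules, by 0.5 kcal/mol: the two values count as about the same. In the last of these, going from the gas phase to the SMD (solvation model based on density) continuum model of toluene at B3LYP-D3(BJ)/def2-SVP, in electronic energy, moves the barrier, counted from the separated molecules, by 1.0 kcal/mol: the two values count as about the same.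

Where does the step lead? The path shows a reaction energy of -48.6 kcal/mol between the minima at the two ends of the path, in electronic energy at ωB97M-V/def2-TZVP//B3LYP-D3(BJ)/def2-SVP in the gas phase. The same path has a reaction energy of -44.9 kcal/mol between the minima at the two ends of the path, in electronic energy at B3LYP-D3(BJ)/def2-SVP in the gas phase. The step ends with a reaction energy of -50.3 kcal/mol between the separate, relaxed molecules of the two sides, in electronic energy at ωB97M-V/def2-TZVP//B3LYP-D3(BJ)/def2-SVP in the gas phase. The blind forecast of -38.0 kcal/mol for the reaction energy in electronic energy between the separate, relaxed molecules of the two sides at ωB97M-V/def2-TZVP//B3LYP-D3(BJ)/def2-SVP in the gas phase came out 12.3 kcal/mol too high.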